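Let us start with what the forecaster has on the board in front of it: the two structures, the bonds that change, the level and the medium. It has no number of the calculation, neither an energy nor a length. We write the step down as it stands: `C[C:4]([CH:6]=[CH2:9])=[CH2:8].C/[N:1]=[CH:3]/C1CC1>>C[C:4]1=[CH:6][CH2:9][C@H:3](C2CC2)[N:1](C)[CH2:8]1`. As drawn, from left to right, this step is a hetero-Diels-Alder reaction of a diene with a heterodienophile. Now the names, which we will use from here on: partner A is `[CH2:9]=[CH:6][C:4](=[CH2:8])C`, which bears C4, C6, C8 and C9, and partner B is `C/[N:1]=[CH:3]/C1CC1`, which bears N1 and C3.

Read the drawing with us. C9 joins C3 and C8 joins N1, so a six-membered ring closes through N1, C3, C9, C6, C4 and C8. C6-C4 rises to a double bond, while C9-C6 and C4-C8 drop to single bonds, and C3-N1 drops to a single bond as well. The methyl group stays on C4, the cyclopropyl group stays on C3 and the other methyl group stays on N1. That much anyone can read off without a computer.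

What would somebody with only this drawing make of the climb? The forecaster reasoned that an imine with no acyl or sulfonyl group on its nitrogen and no proton there would be a poor dienophile. It thought that the methyl and cyclopropyl groups would donate only mildly. It judged that partner A would be only modestly electron-rich. The forecaster concluded that the frontier orbital gap should be wide, and that the barrier should stand above that of a carbon dienophile with a withdrawing group.

And the two forming bonds? The forecaster reasoned that C3 would be the electrophilic end of the carbon-nitrogen double bond. C9 should therefore come closer to C3 than C8 comes to N1. N1 should hang back, since its lone pair would repel the diene. The forecaster thought that the methyl group on C4 would add a little electron density at C8. It judged that the polarity of the imine would count for more. The forecaster pictured both bonds partly formed and the diene only partly flattened. It expected a transition state roughly midway along the path, neither distinctly early nor distinctly late.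

Now we turn to the calculation, and we keep the energies for the far end of the board. Tracing the computed path from the two partners to the ring, we find that the path runs in one stage. We draw the two new bonds as dashed lines and ask how long each one is. The optimised saddle point has C9-C3 at 2.22 Å at the transition state. The forecast of 2.15 Å for C9-C3 proved 0.07 Å too short, which counts as a hit. On the nitrogen side it has C8-N1 at 2.04 Å. The forecast of 2.30 Å for C8-N1 proved 0.26 Å too long. The guess that C9 would come closer to C3 than C8 comes to N1 did not hold. For comparison, the product ring has C9-C3 at 1.54 Å at the product end of the path and C8-N1 at 1.46 Å.

Lengths alone leave us with one more question to put to the dashed lines. For that question, by bond order is meant the Wiberg bond order in the IAO basis, by charge the IAO charge, at B3LYP-D3(BJ)/def2-SVP. The bond order of C8-N1 at the transition state, 0.45, is larger than that of C9-C3, 0.37. Partner A shows a bond order of 1.39 for C6-C4 at the transition state, a bond order of 1.46 for C9-C6 and a bond order of 1.41 for C4-C8. Partner B shows a bond order of 1.49 for C3-N1. Measured between the two ends of the path, C9-C3 stands at 37% of its change in bond order, and C8-N1 stands at 44% of its change in bond order. The two forming bonds have made 41% of their change in bond order on average. The blind forecast that the transition state would be central holds: the transition state is central.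

Now we move along the board to the energies. The level is ωB97M-V/def2-TZVP//B3LYP-D3(BJ)/def2-SVP in the gas phase, the energies are given in electronic energy and a barrier is counted from the separated molecules, unless something else is named. The path computed for this step runs through the endo saddle point, though the exo one is lower in energy. Over the whole step, from the two partners to the ring, the calculation arrives at a -33.0 kcal/mol reaction energy in electronic energy between the separate, relaxed molecules of the two sides at ωB97M-V/def2-TZVP//B3LYP-D3(BJ)/def2-SVP in the gas phase. What does the saddle point cost each partner, and what comes back between them? The 27.4 kcal/mol of electronic energy to distort partner A, the 10.9 kcal/mol of electronic energy to distort partner B and the electronic interaction energy of -14.7 kcal/mol between them add up to the barrier of 23.6 kcal/mol in electronic energy above the separated molecules at B3LYP-D3(BJ)/def2-SVP in the gas phase. The electronic distortion energy of partner A at B3LYP-D3(BJ)/def2-SVP in the gas phase, 27.4 kcal/mol, is larger than that of partner B, 10.9 kcal/mol. That leaves the height itself, which we write out method by method. The barrier in electronic energy above the separated molecules in the gas phase, always with the saddle point and the minima on both sides as optimised at B3LYP-D3(BJ)/def2-SVP, comes to 23.6 kcal/mol at B3LYP-D3(BJ)/def2-SVP, 25.9 kcal/mol at M06-2X/6-31G(d), 29.3 kcal/mol at M06-2X/def2-TZVP, 30.9 kcal/mol at ωB97X-D/def2-TZVP and 30.0 kcal/mol at ωB97M-V/def2-TZVP. The blind forecast of 30.0 kcal/mol for the barrier in electronic energy above the separated molecules at ωB97M-V/def2-TZVP//B3LYP-D3(BJ)/def2-SVP in the gas phase proved exactly right, which counts as a hit.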